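Let us look at what sits around the reacting atoms in `C/[N:6]=[C:8](\C)[O:7][c:1]1ccc(-c2ncco2)cc1>>C[N:6]([C:8](C)=[O:7])[c:1]1ccc(-c2ncco2)cc1`. On the left, N6 carries a methyl group and a double bond to C8. C8 carries the second methyl group and a single bond to O7. O7 is joined to C1, a carbon of the benzene ring, and the ring position para to C1 bears the oxazolyl group. On the right, C1 is bonded to N6, and O7 stands on C8 as a carbonyl oxygen. So C1-N6 forms, C1-O7 breaks, C8-N6 drops to a single bond and O7-C8 rises to a double bond.

The step drawn here, read from left to right, is a Chapman rearrangement.

The forecaster pictured N6 attacking C1 as the aryl group leaves O7. It reasoned that N6, C8, O7 and C1 would be tightly confined in the saddle point, and that this constraint would outweigh everything else. The forecaster thought the oxazolyl group would take up some negative charge from the ring and ease the attack a little. As for the end of the step, it reasoned that a carbonyl would make a stronger pi bond than an imine. The forecaster concluded that the amide should be clearly the more stable isomer.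

So we ask how high the climb is. Energies are given in electronic energy at ωB97M-V/def2-TZVP//B3LYP-D3(BJ)/def2-SVP in the gas phase, unless something else is named, and a barrier is counted from the reactant at its lowest located minimum. For this saddle point the calculation gives a 38.6 kcal/mol barrier in electronic energy above the reactant at its lowest located minimum at ωB97M-V/def2-TZVP//B3LYP-D3(BJ)/def2-SVP in the gas phase. The blind forecast of 38.0 kcal/mol for the barrier in electronic energy above the reactant at its lowest located minimum at ωB97M-V/def2-TZVP//B3LYP-D3(BJ)/def2-SVP in the gas phase lies 0.6 kcal/mol under the calculated value and counts as a hit.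

We have a second starting point as well, and it carries a 38.6 kcal/mol barrier in electronic energy above the minimum at the reactant end of the path at ωB97M-V/def2-TZVP//B3LYP-D3(BJ)/def2-SVP in the gas phase.

Now we keep the geometries and change the method. On the geometries optimised at B3LYP-D3(BJ)/def2-SVP, the saddle point's and those of the minima on both sides, the barrier in electronic energy above the reactant at its lowest located minimum in the gas phase comes to 38.7 kcal/mol at B3LYP-D3(BJ)/def2-SVP, 39.1 kcal/mol at B3LYP-D3(BJ)/6-31G(d), 36.6 kcal/mol at PBE0-D3(BJ)/def2-SVP, 38.4 kcal/mol at ωB97X-D/6-311+G(d,p) and 38.6 kcal/mol at ωB97M-V/def2-TZVP. In electronic energy in the gas phase, the change from B3LYP-D3(BJ)/def2-SVP to B3LYP-D3(BJ)/6-31G(d)//B3LYP-D3(BJ)/def2-SVP moves the barrier, counted from the reactant at its lowest located minimum, by 0.4 kcal/mol, which counts as about the same. Next, in electronic energy in the gas phase, the change from B3LYP-D3(BJ)/def2-SVP to PBE0-D3(BJ)/def2-SVP//B3LYP-D3(BJ)/def2-SVP lowers the barrier, counted from the reactant at its lowest located minimum, by 2.1 kcal/mol. Then, in electronic energy in the gas phase, the change from B3LYP-D3(BJ)/def2-SVP to ωB97X-D/6-311+G(d,p)//B3LYP-D3(BJ)/def2-SVP moves the barrier, counted from the reactant at its lowest located minimum, by 0.3 kcal/mol, which counts as about the same.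

Where does the step lead? The step shows a reaction energy of -17.6 kcal/mol in electronic energy between the minima at the two ends of the path at ωB97M-V/def2-TZVP//B3LYP-D3(BJ)/def2-SVP in the gas phase. The calculation also holds a reaction energy of -18.8 kcal/mol in electronic energy between the minima at the two ends of the path at B3LYP-D3(BJ)/def2-SVP in the gas phase. We likewise note a reaction energy of -19.5 kcal/mol in electronic energy between the separate, relaxed molecules of the two sides at ωB97M-V/def2-TZVP//B3LYP-D3(BJ)/def2-SVP in the gas phase. The blind forecast of -17.0 kcal/mol for the reaction energy in electronic energy between the separate, relaxed molecules of the two sides at ωB97M-V/def2-TZVP//B3LYP-D3(BJ)/def2-SVP in the gas phase lies 2.5 kcal/mol over the calculated value.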